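The bonds at stake in `c1ccc([C:9]#[N+:6][N-:7][C:3](c2ccncc2)=[O:1])cc1>>c1ccc(-[c:9]2[o:1][c:3](-c3ccncc3)[n:7][n:6]2)cc1` are C9-O1, N7-C3, C9-N6 and C3-O1. Of these, C9-O1 is the new bond: it forms between two atoms that the open structure separates by N6, N7 and C3. No bond breaks outright in this step, and the other three bonds change their order.

Take the left-hand structure along its chain. C9 carries the phenyl ring and is triply bonded to N6, which bears a formal positive charge. N6 is singly bonded to N7, which bears a formal negative charge. N7 is singly bonded to C3, and C3 carries a six-membered ring with one ring nitrogen and a double bond to O1. The chain therefore has five atoms, and its two ends are C9 and O1.

Joining those two ends closes a five-membered ring of one oxygen, two nitrogens and two carbons. With the product ring written in one form of alternating bonds, C9-N6 drops from a triple to a double bond, N7-C3 rises to a double bond, and C3-O1 drops to a single bond. The nitrogen-nitrogen bond is drawn single on both sides of the arrow. The right-hand structure bears no formal charge at any atom. One molecule goes in and one comes out, so the step is a ring closure within a single structure, with no partner to bring up. The question is how high a barrier separates the open chain from the closed ring.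

No structure was relaxed in a solvent: each number there rests on single points at the gas-phase geometries and is set against the gas phase; energies are electronic, at B3LYP-D3(BJ)/def2-SVP, the barrier counted from the minimum at the reactant end of the path; 0.5 kcal/mol or less counts as about the same. For this closure at C9-O1, the calculation finds a barrier of 6.7 kcal/mol in the gas phase. The conductor-like model raises the barrier by 1.7 kcal/mol in acetonitrile and raises it by 0.9 kcal/mol in toluene. The atoms at issue are the five of the chain, from C9 to O1. SMD raises the barrier by 1.9 kcal/mol in acetonitrile and raises it by 1.6 kcal/mol in toluene. The phenyl ring on C9 and the six-membered nitrogen ring on C3 are drawn unchanged on both sides of the arrow. The two continuum models part most for toluene: SMD gives a barrier 0.7 kcal/mol higher than the conductor-like model. Charges are IAO charges. The labelled atoms are, as drawn, the phenyl-bearing carbon C9, its neighbour N6, the adjoining nitrogen N7, the ring-bearing carbon C3 and the oxygen O1; at them C9-O1 forms, N7-C3 rises to a double bond, C9-N6 drops from a triple to a double bond, and C3-O1 drops to a single bond. Signs aside, the labelled atoms bear about as much charge at the transition state as at the reactant end of the path. Take 100 steps computed alike whose labelled atoms bear about as much charge, signs aside, at the transition state: acetonitrile in the conductor-like model lowers the barrier in 46 of them, leaves it about the same in 36 and raises it in 18; this step is among the 18 with the higher barrier; in SMD acetonitrile raises this step's barrier.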